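In `[CH2:4]=[N+:3]([O-:8])CC` the methylene end C4 is doubly bonded to N3, which carries an ethyl group and the positive formal charge, and O8 on N3 carries the negative formal charge. In `[CH:5]#[C:6]C(C)=O` the triple bond joins the terminal C5, which bears a hydrogen, to C6, which bears an acetyl group. The labelled reaction is `CC[N+:3](=[CH2:4])[O-:8].CC(=O)[C:6]#[CH:5]>>CC[N:3]1[CH2:4][CH:5]=[C:6](C(C)=O)[O:8]1`. The step drawn here, read from left to right, is a 1,3-dipolar cycloaddition of a nitrone to an alkyne.

Two bonds form, C4-C5 and O8-C6. C4-N3 drops to a single bond, and C5-C6 drops to a double bond. The product is a five-membered ring of N3, C4, C5, C6 and O8, with the acetyl group on C6 and the ethyl group on N3, and neither N3 nor O8 carries a formal charge there. At the saddle point between the two sides, the reacting atoms form a ring of five atoms. This saddle point and the minima on both sides were optimised at B3LYP-D3(BJ)/def2-SVP, and every other level here is a single point on those geometries.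

How far does the barrier differ from level to level? How high does it stand at each level, and how high above the complex of the two partners? What does each level give for the reaction energy?

The level is B3LYP-D3(BJ)/def2-SVP in the gas phase and the energies are given in electronic energy, unless something else is named; a barrier is counted from the separated molecules. Two other levels stand beside the geometry's own. With the basis set kept, going from B3LYP-D3(BJ)/def2-SVP to B3LYP/def2-SVP//B3LYP-D3(BJ)/def2-SVP, in electronic energy in the gas phase, raises the barrier, counted from the separated molecules, by 7.1 kcal/mol. With the basis set changed, going from B3LYP-D3(BJ)/def2-SVP to B3LYP-D3(BJ)/def2-TZVP//B3LYP-D3(BJ)/def2-SVP, in electronic energy in the gas phase, raises the barrier, counted from the separated molecules, by 5.3 kcal/mol.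

The barriers themselves come next. With the saddle point and the minima on both sides kept as optimised at B3LYP-D3(BJ)/def2-SVP, the barrier in electronic energy above the separated molecules in the gas phase comes to 0.5 kcal/mol at B3LYP-D3(BJ)/def2-SVP, 7.6 kcal/mol at B3LYP/def2-SVP and 5.8 kcal/mol at B3LYP-D3(BJ)/def2-TZVP.

How high does the saddle point stand above the complex of the two partners? The calculation finds a barrier in electronic energy above the complex of the two partners at B3LYP-D3(BJ)/def2-SVP in the gas phase that comes to 10.3 kcal/mol. Counted from the complex of the two partners the barrier in electronic energy at B3LYP-D3(BJ)/def2-SVP in the gas phase is 9.8 kcal/mol higher than counted from the separated molecules. The depth of the complex is no sharp number here: in a double-zeta basis close partners borrow each other's basis functions, and that lowers both the complex and the transition state by a few kcal/mol against the separated molecules.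

The two sides of the reaction can also be set against each other directly. The step has a reaction energy in electronic energy between the separate, relaxed molecules of the two sides at B3LYP-D3(BJ)/def2-SVP in the gas phase that comes to -54.4 kcal/mol. Next comes a reaction energy in electronic energy between the separate, relaxed molecules of the two sides at B3LYP/def2-SVP//B3LYP-D3(BJ)/def2-SVP in the gas phase that comes to -48.8 kcal/mol. The remaining level gives a reaction energy in electronic energy between the separate, relaxed molecules of the two sides at B3LYP-D3(BJ)/def2-TZVP//B3LYP-D3(BJ)/def2-SVP in the gas phase that comes to -46.3 kcal/mol.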